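We begin with what sits on the reacting atoms in `Clc1ccccc1[C:4]#[N+:7][O-:8].FC(F)(F)[C:3]#[CH:9]>>FC(F)(F)[c:3]1[c:4](-c2ccccc2Cl)[n:7][o:8][cH:9]1`. C4 carries a chlorophenyl ring, with the chlorine on the ring carbon next to the point of attachment. C4 is joined to N7, and N7 to O8. On the other partner, C3 carries the trifluoromethyl group and C9 carries only its hydrogen. As drawn, from left to right, this step is a 1,3-dipolar cycloaddition of a nitrile oxide to an alkyne. We see two bonds form, C4-C3 and O8-C9, and the product carries a ring of five atoms.

From the structures one would expect the trifluoromethyl group to activate the alkyne and pull the barrier down. The forecaster reasoned that placing that group beside the aryl-bearing carbon would push the barrier up again. For the overall energy, the forecaster reasoned that two pi bonds becoming two sigma bonds in the new ring should make the step strongly downhill, and that lost aryl conjugation would temper this.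

Before any energy goes on the board, unless something else is named, an energy here is an electronic energy at ωB97M-V/def2-TZVP on geometries from B3LYP-D3(BJ)/def2-SVP in the gas phase and a barrier is counted from the separated molecules. The climb comes to a 10.5 kcal/mol barrier at ωB97M-V/def2-TZVP//B3LYP-D3(BJ)/def2-SVP in the gas phase, in electronic energy, above the separated molecules. The blind forecast of 12.5 kcal/mol for the barrier in electronic energy above the separated molecules at ωB97M-V/def2-TZVP//B3LYP-D3(BJ)/def2-SVP in the gas phase proved 2.0 kcal/mol too high, which counts as a hit.

Now we walk through the kinds of energy. Zero-point vibrations bring us to an 11.0 kcal/mol barrier at ωB97M-V/def2-TZVP//B3LYP-D3(BJ)/def2-SVP in the gas phase, in electronic energy with zero-point energy, above the separated molecules. Moving on, we write a 10.7 kcal/mol barrier at ωB97M-V/def2-TZVP//B3LYP-D3(BJ)/def2-SVP in the gas phase, in enthalpy, above the separated molecules. The next entry on our board is a 23.2 kcal/mol barrier at ωB97M-V/def2-TZVP//B3LYP-D3(BJ)/def2-SVP in the gas phase, in free energy (harmonic, 1 atm), above the separated molecules. The treatment of low modes after Grimme gives each vibration an entropy between that of a harmonic oscillator and that of a free rotor, closer to the rotor the softer the vibration, while zero-point energy and enthalpy stay harmonic. That treatment gives a 24.3 kcal/mol barrier at ωB97M-V/def2-TZVP//B3LYP-D3(BJ)/def2-SVP in the gas phase, in free energy (low modes after Grimme, 1 atm), above the separated molecules. Changing the standard state brings a 21.3 kcal/mol barrier at ωB97M-V/def2-TZVP//B3LYP-D3(BJ)/def2-SVP in the gas phase, in free energy (harmonic, 1 M), above the separated molecules, and beside it stands a 22.4 kcal/mol barrier at ωB97M-V/def2-TZVP//B3LYP-D3(BJ)/def2-SVP in the gas phase, in free energy (low modes after Grimme, 1 M), above the separated molecules.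

We keep the geometries and change the method. With the saddle point and the minima on both sides kept as optimised at B3LYP-D3(BJ)/def2-SVP, the barrier in electronic energy above the separated molecules in the gas phase comes to 6.7 kcal/mol at B3LYP-D3(BJ)/def2-SVP, 10.1 kcal/mol at M06-2X/6-31G(d), 10.2 kcal/mol at PBE0-D3(BJ)/def2-TZVP, 10.2 kcal/mol at ωB97X-D/def2-SVP and 10.5 kcal/mol at ωB97M-V/def2-TZVP. Taking the shifts in turn, set against B3LYP-D3(BJ)/def2-SVP, M06-2X/6-31G(d)//B3LYP-D3(BJ)/def2-SVP raises the barrier, counted from the separated molecules, by 3.4 kcal/mol; both barriers are in electronic energy in the gas phase. Then, set against B3LYP-D3(BJ)/def2-SVP, PBE0-D3(BJ)/def2-TZVP//B3LYP-D3(BJ)/def2-SVP raises the barrier, counted from the separated molecules, by 3.5 kcal/mol; both barriers are in electronic energy in the gas phase. Likewise, set against B3LYP-D3(BJ)/def2-SVP, ωB97X-D/def2-SVP//B3LYP-D3(BJ)/def2-SVP raises the barrier, counted from the separated molecules, by 3.5 kcal/mol; both barriers are in electronic energy in the gas phase.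

Continuum solvents come at the end of this list. At B3LYP-D3(BJ)/def2-SVP, in electronic energy, a conductor-like polarizable continuum model of acetonitrile in place of the gas phase raises the barrier, counted from the separated molecules, by 1.9 kcal/mol. Swapping the model, at B3LYP-D3(BJ)/def2-SVP, in electronic energy, the SMD (solvation model based on density) continuum model of acetonitrile in place of the gas phase raises the barrier, counted from the separated molecules, by 1.7 kcal/mol. For the other solvent, at B3LYP-D3(BJ)/def2-SVP, in electronic energy, the SMD (solvation model based on density) continuum model of toluene in place of the gas phase raises the barrier, counted from the separated molecules, by 1.6 kcal/mol.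

Now we turn to where the step leads. We write a -74.8 kcal/mol reaction energy at B3LYP-D3(BJ)/def2-SVP in the gas phase, in electronic energy, between the minima at the two ends of the path. Beside it stands a -81.5 kcal/mol reaction energy at ωB97M-V/def2-TZVP//B3LYP-D3(BJ)/def2-SVP in the gas phase, in electronic energy, between the minima at the two ends of the path. We also have a -87.2 kcal/mol reaction energy at ωB97M-V/def2-TZVP//B3LYP-D3(BJ)/def2-SVP in the gas phase, in electronic energy, between the separate, relaxed molecules of the two sides. The blind forecast of -64.0 kcal/mol for the reaction energy in electronic energy between the separate, relaxed molecules of the two sides at ωB97M-V/def2-TZVP//B3LYP-D3(BJ)/def2-SVP in the gas phase proved 23.2 kcal/mol too high.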